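The forecaster could see the two drawn structures, the list of bonds that change, and the method to be used; no energy, no length and no charge from the calculation was available to it. The reactant is `COC[C@H:1]([C:5](C)=[O:8])[Si:7](C)(C)C`, in which C1 carries a hydrogen, a methoxymethyl group, the acetyl carbon C5 and the trimethylsilyl silicon Si7. The product is `COC/C=C(\C)O[Si](C)(C)C`. In the labelled form the step is `COC[C@H:1]([C:5](C)=[O:8])[Si:7](C)(C)C>>COC/[CH:1]=[C:5](\C)[O:8][Si:7](C)(C)C`. As drawn, Si7-C1 breaks and Si7-O8 forms. C1-C5 rises to a double bond and C5-O8 drops to a single bond. The hydrogen on C1 and the three methyl groups on Si7 are found unchanged on both sides.

From these structures the forecaster reasoned that silicon would pass from carbon to oxygen in one motion through a compact ring made of Si7, C1, C5 and O8. It reasoned that silicon should tolerate an extra neighbour during the passage. The forecaster thought that the negative charge building on C1 would be spread into the carbonyl group, and that the methoxymethyl group should ease this somewhat. The forecaster argued that the bond of silicon to oxygen should be worth more than its bond to carbon, so that the step was expected to run downhill. A downhill step through a tight ring should, in the forecaster's view, cost an appreciable but not extreme amount of energy. Because the product was expected to be the more stable side, the forecaster judged that the transition state should not lie late, and it reasoned that a place near the middle of the path would suit. The bond to carbon was expected to be stretched past its usual length there, and the bond to oxygen was expected to be somewhat beyond a usual single bond yet already bonding.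

The geometry comes next. The optimised path starts with Si7-C1 at 1.93 Å at the reactant end of the path, and the saddle point has Si7-C1 at 2.30 Å at the transition state. On this distance, the forecast of 2.30 Å for Si7-C1 was exactly right, which counts as a hit. For the other bond of silicon, the same structure shows Si7-O8 at 1.98 Å, against Si7-O8 at 1.70 Å at the product end of the path. The blind forecast of 2.00 Å for Si7-O8 at the transition state was 0.02 Å too long, which counts as a hit.

The question of how much of the bonding has changed needs a definition: charges are IAO charges and bond orders are Wiberg bond orders in the IAO basis, at B3LYP-D3(BJ)/def2-SVP. In these terms the calculation finds that Si7-O8 stands at 53% of its change in bond order at the transition state, and that Si7-C1 stands at 56% of its change in bond order. The two bonds of the enolate-like part show a C1-C5 bond order of 1.35 and a C5-O8 bond order of 1.38. As to where the saddle point lies along the path, the blind forecast that the transition state would be central holds: this is a central transition state.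

The energies remain, and their convention has to be fixed: what follows is electronic energy at PBE0-D3(BJ)/def2-TZVP on geometries from B3LYP-D3(BJ)/def2-SVP in the gas phase wherever nothing else is named, with each barrier counted from the reactant at its lowest located minimum. The two sides of the step are separated by a -7.4 kcal/mol reaction energy in electronic energy between the separate, relaxed molecules of the two sides at PBE0-D3(BJ)/def2-TZVP//B3LYP-D3(BJ)/def2-SVP in the gas phase. The passage over the saddle point requires a barrier in electronic energy above the reactant at its lowest located minimum at PBE0-D3(BJ)/def2-TZVP//B3LYP-D3(BJ)/def2-SVP in the gas phase that comes to 30.1 kcal/mol. Regarding that height, the blind forecast of 30.0 kcal/mol for the barrier in electronic energy above the reactant at its lowest located minimum at PBE0-D3(BJ)/def2-TZVP//B3LYP-D3(BJ)/def2-SVP in the gas phase was 0.1 kcal/mol too low, which counts as a hit.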